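Look first at what hangs on the ring. In the starting ether, `Fc1ccc(-[c:2]2cc[c:11]([O:8][CH2:9][CH:5]=[CH2:13])[cH:4][cH:12]2)cc1`, O8 sits on ring carbon C11 and carries a plain allyl chain: C9 is the methylene next to oxygen, C5 the middle carbon, and C13 the terminal methylene. C4 is a ring carbon right beside C11 and bears a hydrogen. C12 comes next around the ring, and C2 beyond it bears the fluorophenyl group, straight across the ring from C11. The allyl chain has no substituent on it. The fluorine stands on the outer ring, and no bond to it changes.

Now the change as drawn: `Fc1ccc(-[c:2]2cc[c:11]([O:8][CH2:9][CH:5]=[CH2:13])[cH:4][cH:12]2)cc1>>Fc1ccc([C:2]2=[CH:12][C@@H:4]([CH2:13][CH:5]=[CH2:9])[C:11](=[O:8])C=C2)cc1`. One carbon-carbon bond forms, C4-C13, and one carbon-oxygen bond breaks, O8-C9. The product is the ring ketone `[CH2:9]=[CH:5][CH2:13][C@@H:4]1[CH:12]=[C:2](c2ccc(F)cc2)[CH:3]=[CH:1][C:11]1=[O:8]`, in which C4 still holds its hydrogen and now holds the allyl chain too. C11-O8 rises to a double bond, and C4-C11 drops to a single bond. In the chain, C9-C5 rises to a double bond and C5-C13 drops to a single bond. In the ring, C4-C12 drops to a single bond and C12-C2 rises to a double bond. The central ring has six carbons as drawn, on both sides of the arrow.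

Two paths lead from this ether to this ketone, and they make and break the same bonds. One is the boat path and the other the chair path. The chair path has the same drawing with two further ring carbons labelled, C1 and C3: `Fc1ccc(-[c:2]2[cH:12][cH:4][c:11]([O:8][CH2:9][CH:5]=[CH2:13])[cH:1][cH:3]2)cc1>>Fc1ccc([C:2]2=[CH:12][C@@H:4]([CH2:13][CH:5]=[CH2:9])[C:11](=[O:8])[CH:1]=[CH:3]2)cc1`. In its labels, C3-C1 rises to a double bond. The two names describe the saddle point: the six atoms of the ring in which the bonds form and break lie roughly as in the boat form of cyclohexane on one path, and roughly as in its chair form on the other.

The forecaster reasoned that the chair would let the six reacting atoms take up staggered positions. It reasoned that the developing bonds would then overlap well. The boat should force C13 to sit over the ring with the allyl unit eclipsed against the ring carbons. The forecaster pictured the hydrogen on C5 pressed close to the ring face and the oxygen lone pairs. It argued that the rigid ring would leave the boat no twist to escape that eclipsing. The fluorophenyl group should help both transition states about equally. The unsubstituted chain should offer the boat no compensating contact. The forecaster expected that the chair transition state would lie below the boat one, and it guessed a definite size for the gap.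

Energies are given in electronic energy at ωB97M-V/def2-TZVP//B3LYP-D3(BJ)/def2-SVP in the gas phase, unless something else is named, and a barrier is counted from the reactant at its lowest located minimum. The blind forecast that the chair path would have the lower barrier holds: the barrier in electronic energy above the reactant at its lowest located minimum at ωB97M-V/def2-TZVP//B3LYP-D3(BJ)/def2-SVP in the gas phase on the chair path, 40.5 kcal/mol, is lower than that on the boat path, 45.5 kcal/mol. On the size of the gap, the blind forecast of 4.0 kcal/mol for the gap by which the chair path would lie below the other, both barriers taken in electronic energy above the reactant at its lowest located minimum at ωB97M-V/def2-TZVP//B3LYP-D3(BJ)/def2-SVP in the gas phase, came out 1.0 kcal/mol too small, which counts as a hit.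

Next, what the bonds are doing at each saddle point. Bond orders are Wiberg bond orders in the IAO basis and charges are IAO charges, at B3LYP-D3(BJ)/def2-SVP. The bond to watch is the one to oxygen. On the boat path, O8-C9 has covered 76% of the way to its product bond order at the boat transition state. In the same structure, at the boat transition state, C4-C13 is less advanced than O8-C9. Turning to the chair path, O8-C9 has covered 71% of the way to its product bond order at the chair transition state, and at the chair transition state, C4-C13 is less advanced than O8-C9. As for where each saddle point stands on its path, the transition state is central in both paths.

Setting the two barriers side by side, the chair path is favoured over the boat path, of the paths computed, and the barrier in electronic energy above the reactant at its lowest located minimum at ωB97M-V/def2-TZVP//B3LYP-D3(BJ)/def2-SVP in the gas phase of the boat path lies 5.0 kcal/mol above that of the chair path. On bonds and charges at the saddle points, the two paths are about the same in the share of its change in bond order that C4-C13 has made, the charge on C4, the charge on O8, the charge on C9 and the charge on C13, all at the transition state. Both paths end at the one ketone, and the reaction energy in electronic energy between the separate, relaxed molecules of the two sides at ωB97M-V/def2-TZVP//B3LYP-D3(BJ)/def2-SVP in the gas phase on the chair path, 9.8 kcal/mol, and that on the boat path, 9.8 kcal/mol, are about the same. The same two saddle points give one further pair of barriers: the barrier in electronic energy above the reactant at its lowest located minimum at B3LYP-D3(BJ)/def2-SVP in the gas phase on the chair path, 34.5 kcal/mol, is lower than that on the boat path, 38.2 kcal/mol.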